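How much of the new ring is in place at the top of the climb? Let us put the step on the board: `FC(F)[C:6]#[N+:2][CH2-:9].[CH2:5]=[O:8]>>FC(F)[C:6]1=[N:2][CH2:9][O:8][CH2:5]1`. As drawn, from left to right, this step is a 1,3-dipolar cycloaddition of a nitrile ylide to a carbonyl group. Partner A is `[CH2-:9][N+:2]#[C:6]C(F)F`, which bears N2, C6 and C9, and partner B is `[CH2:5]=[O:8]`, which bears C5 and O8.

Now we read the drawing. C6 carries the difluoromethyl group, with its two fluorines one carbon away from the reacting centre. N2 is bonded to C6 and to the methylene end, C9, which carries only hydrogens. In partner B, C5 and O8 share a double bond, and C5 carries two hydrogens. The drawing also tells us which atoms pair up: C6-C5 forms at one end and C9-O8 forms at the other, and C5-O8 drops to a single bond and N2-C6 from a triple to a double bond in the same step. The product, `FC(F)C1=NCOC1`, is a five-membered ring.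

What we cannot tell from the drawing is the shape of the meeting itself. How long are the new bonds when the system stands at the top? The optimised structure has 2.12 Å for C6-C5 and 2.42 Å for C9-O8 at the transition state. The ring in the product has C6-C5 at 1.51 Å at the product end of the path and C9-O8 at 1.42 Å.

For the next question we need a convention: charges are IAO charges and bond orders are Wiberg bond orders in the IAO basis, at B3LYP-D3(BJ)/def2-SVP. How far has each new bond come? The calculation assigns C6-C5 with a bond order of 0.37 at the transition state and C9-O8 with a bond order of 0.17. C6-C5 has covered 32% of the way to its product bond order, and C9-O8 has covered 16% of the way to its product bond order. On average the two forming bonds stand at 24% of their change in bond order, and this is an early transition state. What remains of the double bond of partner B at this point? We find C5-O8 with a bond order of 1.65 at the transition state. And what shape does the whole path have? The path has a single stage, with a synchronicity of 0.66 at the transition state.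

Now the electrons. Which partner hands charge to the other as the two meet? The frontier orbitals come first: the gap from the HOMO of partner A to the LUMO of partner B at B3LYP-D3(BJ)/def2-SVP, 5.0 eV, is smaller than the gap from the HOMO of partner B to the LUMO of partner A at B3LYP-D3(BJ)/def2-SVP, 6.3 eV. The charges then settle the direction: partner A has given up 0.23 e of charge at the transition state, and partner B has taken up 0.23 e of charge at the transition state. Next we look at O8, with a charge of -0.38 e on O8 at the reactant end of the path and then a charge of -0.47 e on O8 at the transition state.

That leaves the height of the climb and the place where the step ends. What follows is electronic energy at ωB97M-V/def2-TZVP on geometries from B3LYP-D3(BJ)/def2-SVP in the gas phase, with each barrier counted from the complex of the two partners, wherever nothing else is named. In the calculation the climb comes out as a barrier that comes to 4.9 kcal/mol above the complex of the two partners, in electronic energy at ωB97M-V/def2-TZVP//B3LYP-D3(BJ)/def2-SVP in the gas phase. Past the top, the path ends at a reaction energy of -62.0 kcal/mol between the minima at the two ends of the path, in electronic energy at ωB97M-V/def2-TZVP//B3LYP-D3(BJ)/def2-SVP in the gas phase.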